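`C=CC(=O)[C@H]1C[C@H:8]2[CH:5]=[CH:2][C@@H:4]1[N:1]=[N:7]2`

Bonds to break: C8-N7 and N1-C4, with none to make between atoms that start apart, in `C=CC(=O)[C@H]1C[C@H:8]2[CH:5]=[CH:2][C@@H:4]1[N:1]=[N:7]2>>C=CC(=O)[C@H]1C[CH:8]=[CH:5][CH:2]=[CH:4]1.[N:7]#[N:1]`. The step drawn here, read from left to right, is a retro-Diels-Alder loss of dinitrogen from the bridged adduct of an azine and an alkene or allene.

The reactant `C=CC(=O)[C@H]1C[C@H:8]2[CH:5]=[CH:2][C@@H:4]1[N:1]=[N:7]2` is a bicycle with bridgeheads C8 and C4, each carrying one hydrogen. Three two-atom bridges join them. The first is the double-bonded nitrogen pair, with N7 on C8 and N1 on C4; neither nitrogen has a substituent. The second is the double-bonded carbon pair, with C5 on C8 and C2 on C4. The third is saturated: a methylene on C8 and, on C4, a ring carbon with one hydrogen and an acryloyl group, which is a ketone carbonyl with a vinyl end. N7-N1 goes from double to triple as drawn and leaves as dinitrogen, `N#N`. C2-C5 drops to a single bond, and C8-C5 and C4-C2 each rise to a double bond. The organic product `C=CC(=O)[C@@H]1[CH:4]=[CH:2][CH:5]=[CH:8]C1` has a six-carbon ring holding a new diene, in which C8 and C4 are alkene carbons, each bearing one hydrogen.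

In this class one molecule passes through the saddle point; level, geometries and harmonic frequencies: B3LYP-D3(BJ)/def2-SVP, gas phase; both barriers count from the reactant at its lowest located minimum. Vibrations keep half a quantum each even at absolute zero: the zero-point energy; its change on the way to the saddle point goes into the barrier. This step shows 6.4 kcal/mol as electronic barrier and 4.7 kcal/mol with zero-point energy, hence a correction of -1.7 kcal/mol. Four in five of 562 counted steps of the class show a correction from -2.0 kcal/mol to -1.7 kcal/mol, median -1.9 kcal/mol; this step's correction lies at the upper end of that range. The rule to carry over: electronic barrier less 1.9 kcal/mol gives the barrier with zero-point energy, within 0.2 kcal/mol for at least four in five counted steps. Applied here the rule yields 4.5 kcal/mol, the calculation 4.7 kcal/mol; that leaves 0.2 kcal/mol, which is inside the margin.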